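The bonds to be made and broken are read from the labels of this reaction: `COC(=O)[C:2](/[CH:4]=[CH:5]/c1ccncc1)=[N+:1]=[N-:6]>>COC(=O)[C:2]1=[CH:4][C@@H:5](c2ccncc2)[N:6]=[N:1]1`. As drawn, from left to right, this step is a 1,5-electrocyclisation of a vinyldiazo compound to a 3H-pyrazole. The one bond that forms is C5-N6, and the drawing marks none as broken. It joins N6, the terminal nitrogen of the diazo group, to C5, the outer carbon of the vinyl group. C4-C2 rises to a double bond, and C5-C4 and C2-N1 each drop to a single bond. In the reactant, C2 has three neighbours: N1 of the diazo group, C4 of the vinyl group and the carbonyl carbon of the methyl ester. The double bond between C4 and C5 is drawn trans, with C2 on C4 and the pyridine ring on C5 at opposite sides. C4 and C5 each bear one hydrogen, and the pyridine ring is attached to C5 through the ring carbon para to its nitrogen. The reactant is drawn with a formal positive charge on N1 and a formal negative charge on N6, and the product is drawn with no formal charges. The product ring has five atoms: C2, C4, C5, N6 and N1. In that ring, C5 is a stereocentre carrying hydrogen, the pyridine ring, C4 and N6, with one configuration drawn. The level is B3LYP-D3(BJ)/def2-SVP throughout, and the kind of energy is electronic; a solvent model enters by single points alone, on the geometries optimised in the gas phase; each barrier stands above the reactant at its lowest located minimum. The barrier of this step is 27.7 kcal/mol in a conductor-like polarizable continuum model of acetonitrile, 27.1 kcal/mol in the SMD (solvation model based on density) continuum model of acetonitrile: the change of model shifts the barrier by -0.6 kcal/mol. With 97 steps of this class counted, this change of model moves the barrier by -0.6 kcal/mol in the median; -0.7 kcal/mol to -0.3 kcal/mol covers eight of ten steps; this step, itself counted, lies within that span. When a further step of the class is taken up, the barrier in the conductor-like model of acetonitrile less 0.6 kcal/mol serves as the estimate of the one in the SMD model of acetonitrile, in most cases within 0.3 kcal/mol (so far does the span reach from its median); the margin tells how well the one model's barrier can stand in for the other's, nothing on either model's accuracy. For the step at hand, 27.7 kcal/mol less 0.6 kcal/mol gives 27.1 kcal/mol, the very value computed in the SMD model of acetonitrile, to the tenth; had nothing been taken off, 0.6 kcal/mol would lie between the two.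

How often such an estimate holds was counted on some computed cases of the class; for further cases it may hold less often.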